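In `O=c1o[cH:2][c:6](C(F)(F)F)[cH:7][cH:3]1.c1ccc([C:4]#[CH:8])nc1>>O=C1O[C@@H:2]2[C:6](C(F)(F)F)=[CH:7][C@H:3]1[CH:8]=[C:4]2c1ccccn1` the bonds to be made are C3-C8 and C2-C4, and four other bonds change their order. As drawn, from left to right, this step is a Diels-Alder reaction of a 2-pyrone with an alkyne. The pyrone ring has six members: the carbonyl carbon, the ring oxygen and the four carbons C2, C6, C7 and C3. C2 is bonded to the ring oxygen and bears one hydrogen. C6, its neighbour, bears the trifluoromethyl group. C7 bears one hydrogen and links C6 to C3. C3 bears one hydrogen and is bonded to the carbonyl carbon. C2 and C3 stand across the ring from each other. The alkyne has a terminal carbon, C8, which bears one hydrogen, and an internal carbon, C4, which bears a pyridine ring attached through the ring carbon next to the ring nitrogen. C3-C8 joins the pyrone carbon beside the carbonyl group to the terminal alkyne carbon. C2-C4 joins the pyrone carbon beside the ring oxygen to the alkyne carbon that bears the pyridine ring. The trifluoromethyl group therefore stands on the neighbour of C2. In the pyrone, C7-C6 rises to a double bond, and C3-C7 and C6-C2 each drop to a single bond. In the alkyne, C8-C4 drops to a double bond. The product holds a new six-membered all-carbon ring, bridged across C2 and C3 by the carbonyl carbon and the ring oxygen. C2 now bears the ring oxygen, a hydrogen, C6 and C4, and C3 bears the carbonyl carbon, a hydrogen, C7 and C8. The geometries come from B3LYP-D3(BJ)/def2-SVP; the barriers, electronic energies in the gas phase, count from the separated molecules. From M06-2X/def2-TZVP to ωB97M-V/def2-TZVP this step's barrier goes from 20.6 kcal/mol to 19.6 kcal/mol: by -1.0 kcal/mol. Of its class 77 steps are computed alike: for them that move has a median of -0.6 kcal/mol, and eight of ten lie between -0.9 kcal/mol and +0.1 kcal/mol: this step lies under the lower end of that span. What to allow for on a next step of this class computed alike: 0.7 kcal/mol around the barrier at M06-2X/def2-TZVP with the class's median added, as in eight of ten or more of these steps. This step's own sum, 20.0 kcal/mol, misses its barrier at ωB97M-V/def2-TZVP by 0.4 kcal/mol: within the allowance; the allowance is the longer of the span's two sides, so a step beyond the span's nearer end can still lie within the allowance; with nothing added the two barriers lie 1.0 kcal/mol apart; this step is itself among the 77 steps counted.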